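`C[N+:6]([B-:7](F)(F)[CH2:4][C:9](c1ccc(Br)cc1)=[CH2:2])=[CH2:3]`

The question is how this step runs from the reactant end of the path to the product end: which bonds change, where the transition state lies, and how high the barrier is.

In the reactant, N6 carries a methyl group, is joined to B7 and stands in a double bond to the methylene carbon C3; it bears the formal positive charge. B7 bears the formal negative charge and carries two fluorines and the methylene carbon C4. C4 is joined to C9, and C9 carries the bromophenyl group and a double bond to the methylene end C2.

The step as drawn is `C[N+:6]([B-:7](F)(F)[CH2:4][C:9](c1ccc(Br)cc1)=[CH2:2])=[CH2:3]>>C[N:6]([B:7](F)F)[CH2:3][CH2:2][C:9](c1ccc(Br)cc1)=[CH2:4]`.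

As drawn, from left to right, this step is a transfer of the allyl group from boron to the imine carbon within the adduct of an allylborane with an imine, over a ring of six, giving an aminoborane.

On the right-hand side, N6 carries the methyl group, B7 with its two fluorines, and C3, and no atom bears a formal charge. C3 is joined to C2, C2 is joined to C9, and C9 carries the bromophenyl group and a double bond to the methylene end C4.

Comparing the two sides, C2 and C3 are unbonded on the left and bonded on the right, so C2-C3 forms. C4 loses its link to boron, so C4-B7 breaks. One bond thus forms and one breaks. The drawing also moves the double bonds: C9-C4 rises to a double bond, while C2-C9 and N6-C3 each drop to a single bond.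

The reacting atoms are C2, C3, N6, B7, C4 and C9. At the transition state they form a ring of six atoms in a boat: they lie roughly as in the boat form of cyclohexane, not as in its chair form.

What follows is electronic energy at B3LYP-D3(BJ)/def2-SVP in the gas phase, with each barrier counted from the minimum at the reactant end of the path, wherever nothing else is named. Bond orders are Wiberg bond orders in the IAO basis.

Where on the path does the transition state lie? 45% of the stretch of the path in which the bonds change lies before the transition state.

How far have the two bonds come there on average? The two forming and breaking bonds have made 40% of their change in bond order at the transition state, on average: by that measure (under 40% early, over 60% late) it is central; where it lies on the way, in per cent of the stretch, is another measure.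

The path runs in one stage.

How high does the path climb? The calculation gives a barrier of 11.0 kcal/mol at B3LYP-D3(BJ)/def2-SVP in the gas phase, in electronic energy, above the minimum at the reactant end of the path. Beside it stands a barrier of 15.4 kcal/mol at ωB97M-V/def2-TZVP//B3LYP-D3(BJ)/def2-SVP in the gas phase, in electronic energy, above the minimum at the reactant end of the path.

The two bonds to watch along the path are C2-C3 and C4-B7. Once 51% of the stretch of the path in which the bonds change lies behind, the electronic energy at B3LYP-D3(BJ)/def2-SVP in the gas phase has come to 10.4 kcal/mol above the minimum at the reactant end of the path; C2-C3 measures 2.01 Å (bond order 0.57), C4-B7 measures 1.90 Å (0.50).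

C2-C3 and C4-B7 are again the bonds to read at the next point. Once 96% of that stretch lies behind, the energy has come to -13.5 kcal/mol; C2-C3 measures 1.59 Å (bond order 0.95), C4-B7 measures 2.52 Å (0.07).

From the point at 96% of that stretch the energy has 12.0 kcal/mol yet to fall to the minimum at the product end of the path. The step as a whole carries a -25.5 kcal/mol reaction energy at B3LYP-D3(BJ)/def2-SVP in the gas phase, in electronic energy, between the minima at the two ends of the path.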